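`Cl[c:3]1o[cH:8][cH:5][cH:7]1.C1CC1[CH:2]=[O:4]`

Six atoms carry every change in this step: C3, C7, C5 and C8 of the chlorofuran `Clc1ccco1`, and C2 and O4 of the aldehyde `O=CC1CC1`. At the saddle point these reacting atoms form a ring of six, and the approach is exo. Read from the labelled equation `Cl[c:3]1o[cH:8][cH:5][cH:7]1.C1CC1[CH:2]=[O:4]>>Cl[C@:3]12O[C@H:8]([CH:5]=[CH:7]1)[O:4][C@H:2]2C1CC1`, two bonds form: C3-C2 is a new bond from the chlorine-bearing carbon to the carbonyl carbon, and C8-O4 is a new bond from the other carbon next to the furan oxygen to the carbonyl oxygen. Within the furan, C3-C7 drops to a single bond, C5-C8 drops to a single bond, and C7-C5 rises to a double bond. In the aldehyde, C2-O4 drops to a single bond. The cyclopropyl group stays on C2 and the chlorine on C3, so the product `Cl[C@]12C=C[C@H](O[C@H]1C1CC1)O2` is a bicycle with two bridging oxygen atoms.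

The saddle point and the minima on both sides were optimised at B3LYP-D3(BJ)/def2-SVP; every other level treated below is a single point on those geometries. What does this step cost, and what does it return? How does each answer depend on the level named with it?

A convention comes before any energy: unless something else is named, an energy here is an electronic energy at B3LYP-D3(BJ)/def2-SVP in the gas phase, and a barrier is counted from the separated molecules. For the geometry's own level the calculation gives a barrier in electronic energy above the separated molecules at B3LYP-D3(BJ)/def2-SVP in the gas phase that comes to 26.7 kcal/mol. The balance of the two sides is a reaction energy in electronic energy between the separate, relaxed molecules of the two sides at B3LYP-D3(BJ)/def2-SVP in the gas phase that comes to 6.3 kcal/mol.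

The remaining levels are taken by name, one after another. With the Minnesota functional the single points yield a barrier in electronic energy above the separated molecules at M06-2X/6-31G(d)//B3LYP-D3(BJ)/def2-SVP in the gas phase that comes to 26.3 kcal/mol, and going from B3LYP-D3(BJ)/def2-SVP to M06-2X/6-31G(d)//B3LYP-D3(BJ)/def2-SVP, in electronic energy in the gas phase, moves the barrier, counted from the separated molecules, by 0.5 kcal/mol, which counts as about the same. The companion value is a reaction energy in electronic energy between the separate, relaxed molecules of the two sides at M06-2X/6-31G(d)//B3LYP-D3(BJ)/def2-SVP in the gas phase that comes to -1.0 kcal/mol.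

Next comes a barrier in electronic energy above the separated molecules at PBE0-D3(BJ)/def2-SVP//B3LYP-D3(BJ)/def2-SVP in the gas phase that comes to 23.2 kcal/mol. Against the reference, going from B3LYP-D3(BJ)/def2-SVP to PBE0-D3(BJ)/def2-SVP//B3LYP-D3(BJ)/def2-SVP, in electronic energy in the gas phase, lowers the barrier, counted from the separated molecules, by 3.5 kcal/mol. For the two sides the computed value is a reaction energy in electronic energy between the separate, relaxed molecules of the two sides at PBE0-D3(BJ)/def2-SVP//B3LYP-D3(BJ)/def2-SVP in the gas phase that comes to -1.3 kcal/mol.

The final entry is a barrier in electronic energy above the separated molecules at ωB97X-D/def2-TZVP//B3LYP-D3(BJ)/def2-SVP in the gas phase that comes to 31.7 kcal/mol. It is paired with a reaction energy in electronic energy between the separate, relaxed molecules of the two sides at ωB97X-D/def2-TZVP//B3LYP-D3(BJ)/def2-SVP in the gas phase that comes to 6.8 kcal/mol. As for the barrier, going from B3LYP-D3(BJ)/def2-SVP to ωB97X-D/def2-TZVP//B3LYP-D3(BJ)/def2-SVP, in electronic energy in the gas phase, raises the barrier, counted from the separated molecules, by 5.0 kcal/mol.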